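What does one see first in `C/[C:2]([N:3](N)[CH2:6]C)=[N:5]/C>>C/[C:2](=[N:3]\N)[N:5](C)[CH2:6]C`? The forecaster thought of an ethyl group that changes nitrogens within one molecule. The drawn structures allow a plain reading. In the reactant `C[CH2:6][N:3](N)/[C:2](C)=[N:5]\C` the methylene carbon C6 of the ethyl group is bonded to N3, the nitrogen that also carries the amino group, and C2 is doubly bonded to N5, the nitrogen that carries a methyl group. In the product `C[CH2:6][N:5](C)/[C:2](C)=[N:3]/N` C6 is bonded to N5, and the double bond of C2 goes to N3. So C6-N3 breaks and C6-N5 forms. N5-C2 drops to a single bond, and C2-N3 rises to a double bond. The reacting atoms C6, N3, C2 and N5 form a ring of four atoms at the transition state.

What would have to be known to place that transition state? The forecaster reasoned that the two sides are electronically alike. It concluded that a saddle point between two such alike sides should be central.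

What would have to be known about the two partial bonds? The forecaster pictured C6 bridging both nitrogens of a short and rigid unit. It reasoned that a saturated carbon could not keep good overlap with both nitrogens at once. Both partial bonds were therefore expected to be stretched and close to each other in length, and the breaking one was expected to be a little shorter than the forming one.

And what about the height of the barrier? The forecaster argued that an alkyl group lacks the orbitals that would let it shift smoothly. It thought that no neighbouring group could help by spreading charge in the changing bonds. The step should therefore cost a great deal, in the forecaster's view.

Now the calculation. How long are the two partial bonds to C6? The saddle point shows lengths of 2.21 Å for C6-N3 and 2.18 Å for C6-N5 at the transition state. How much bonding is left in them? A convention is needed here: the bond orders are of Wiberg's kind, in the IAO basis and the charges are IAO charges, at B3LYP-D3(BJ)/def2-SVP on the data set's geometries. The calculation gives a C6-N3 bond order of 0.38 at the transition state and a C6-N5 bond order of 0.39. The two bonds of C2 to the nitrogens come next, where the calculation gives an N5-C2 bond order of 1.48 and a C2-N3 bond order of 1.42. How is the charge spread over the bridging carbon and its two nitrogens? The calculation gives -0.12 e on C6, -0.32 e on N5 and -0.28 e on N3.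

How far has each bond to C6 changed at this one picture? On the shares: C6-N3 stands at 62% of its change in bond order, and C6-N5 stands at 40% of its change in bond order. On the two compared: at the transition state, C6-N3 is further along than C6-N5. On their mean: the two forming and breaking bonds have made 51% of their change in bond order on average at the transition state.

The energies need their convention too: the level is B3LYP-D3/TZVP in the gas phase and the energies are given in electronic energy, unless something else is named; a barrier is counted from the reactant as the data set optimised it on its own. The RGD1 data set reports no path followed from this saddle point at a DFT level; it assigned the saddle point to this reaction with a trained classifier; the energies, at B3LYP-D3/TZVP, are the set's own, and the bond orders and charges are ours, at B3LYP-D3(BJ)/def2-SVP on the set's geometries. The data set lists this step in the opposite direction: the side told here as the reactant is the one that it lists as the product, and the barrier told here is counted from the data set's own energies of the saddle point and of that side. How high is the climb? The calculation gives a barrier in electronic energy at B3LYP-D3/TZVP in the gas phase (above the reactant as the data set optimised it on its own) that comes to 63.6 kcal/mol. How do the two sides stand to each other? The calculation gives a -0.1 kcal/mol reaction energy in electronic energy at B3LYP-D3/TZVP in the gas phase (between the molecules of the two sides, each as the data set optimised it on its own). For the way back the calculation gives a reverse barrier of 63.7 kcal/mol in electronic energy at B3LYP-D3/TZVP in the gas phase (above the product as the data set optimised it on its own).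

What remains is to set each item against these numbers. On the place of the saddle point: the blind forecast that the transition state would be central holds: the transition state is central. On the breaking bond: the blind forecast of 2.05 Å for C6-N3 at the transition state came out 0.16 Å too short. On the forming bond: the forecast of 2.10 Å for C6-N5 came out 0.08 Å too short, which counts as a hit. On the barrier: the blind forecast of 46.0 kcal/mol for the barrier in electronic energy at B3LYP-D3/TZVP in the gas phase (above the reactant as the data set optimised it on its own) came out 17.6 kcal/mol too low.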